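I begin with what the forecaster could see. It had the structures, the bonds that change, the level and the medium. It had no number of the calculation. I write the step down as it saw it: `C[C:3](C)=[N+:7]=[N-:8].COC(=O)CC[C:2]#[CH:1]>>COC(=O)CC[C:2]1=[CH:1][N:8]=[N:7][C:3]1(C)C`. The step drawn here, read from left to right, is a 1,3-dipolar cycloaddition of a diazo compound to an alkyne. Partner A is `C[C:3](C)=[N+:7]=[N-:8]`, which bears C3, N7 and N8, and partner B is `[CH:1]#[C:2]CCC(=O)OC`, which bears C1 and C2.

I read the drawing next. C3 carries two methyl groups. N8 is the terminal nitrogen of the diazo unit, and N7 sits between N8 and C3. C1 is the terminal alkyne carbon and bears hydrogen. C2 carries the chain that ends in the ester group. Two bonds form: C3-C2 and N8-C1. The product holds a ring of five atoms: C3, N7, N8, C1 and C2. The two methyl groups stay on C3.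

Now I follow the forecaster's reasoning. The forecaster reasoned that the methyl groups on C3 would stand against the chain on C2. It expected C3-C2 to be the longer of the two forming bonds at the transition state. The forecaster thought that N8-C1 between two open termini should be somewhat shorter. The forecaster judged that the ester group stood too remote to exert an electronic pull on the alkyne. The forecaster reasoned that bending the linear alkyne and the linear diazo unit would cost energy. It expected this arrangement of the ends to add a penalty to the barrier. The forecaster expected the transition state in the middle of the path.

Now I turn to the calculation. The path runs in one stage. The saddle point has a single imaginary frequency of 437i cm-1. I take the new carbon-carbon bond now. The optimised structure has C3-C2 at 2.30 Å at the transition state. The forecast of 2.32 Å for C3-C2 was 0.02 Å too long, which counts as a hit.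

The carbon-nitrogen bond comes next. The same structure has N8-C1 at 2.30 Å. The forecast of 2.22 Å for N8-C1 was 0.08 Å too short, which counts as a hit. I want a scale for these two distances. The ring ends up with C3-C2 at 1.51 Å at the product end of the path and N8-C1 at 1.43 Å.

How far have the bonds come? Charges are IAO charges and bond orders are Wiberg bond orders in the IAO basis, at B3LYP-D3(BJ)/def2-SVP. The saddle point holds a bond order of 0.27 for C3-C2 at the transition state and a bond order of 0.26 for N8-C1. C3-C2 stands at 28% of its change in bond order, and N8-C1 stands at 23% of its change in bond order. On average the two forming bonds stand at 25% of their change in bond order. The blind forecast that the transition state would be central does not hold: the transition state is early.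

The bonds already present carry their own numbers: the saddle point holds a bond order of 1.29 for C3-N7 at the transition state, a bond order of 2.58 for C2-C1 and a bond order of 2.27 for N7-N8. Charge moves as well. Partner A has given up 0.12 e of charge at the transition state, and partner B has taken up 0.12 e of charge at the transition state. The terminal nitrogen shows a charge of -0.21 e on N8 at the reactant end of the path beside a charge of -0.11 e on N8 at the transition state.

Now the energy. Unless something else is named, barriers are counted from the complex of the two partners and given in free energy (low modes after Grimme, 1 atm), in the gas phase, at ωB97M-V/def2-TZVP//B3LYP-D3(BJ)/def2-SVP. I start with the price of reaching the saddle point. The electronic distortion energy of partner A at B3LYP-D3(BJ)/def2-SVP in the gas phase, 15.2 kcal/mol, is larger than that of partner B, 11.0 kcal/mol.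

Then the step as a whole. The path comes to a -48.9 kcal/mol reaction energy between the minima at the two ends of the path, in free energy (low modes after Grimme, 1 atm) at ωB97M-V/def2-TZVP//B3LYP-D3(BJ)/def2-SVP in the gas phase.

One question remains: how high is the climb from the complex? One set of structures, the saddle point and the minima on both sides as optimised at B3LYP-D3(BJ)/def2-SVP, gives a barrier in free energy (low modes after Grimme, 1 atm) above the complex of the two partners in the gas phase of 19.0 kcal/mol at B3LYP-D3(BJ)/def2-SVP, 17.9 kcal/mol at B3LYP-D3(BJ)/6-31G(d), 19.2 kcal/mol at B3LYP-D3(BJ)/def2-TZVP, 21.5 kcal/mol at ωB97X-D/def2-TZVP and 19.6 kcal/mol at ωB97M-V/def2-TZVP. The blind forecast of 23.0 kcal/mol for the barrier in free energy (low modes after Grimme, 1 atm) above the complex of the two partners at ωB97M-V/def2-TZVP//B3LYP-D3(BJ)/def2-SVP in the gas phase was 3.4 kcal/mol too high.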